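`OC[C@H:5]([CH2:3][CH:4]=[CH2:2])[CH:6]=[CH2:9]`

A hydroxymethyl group on C5 is the one substituent at the reacting atoms of `OC[C@H:5]([CH2:3][CH:4]=[CH2:2])[CH:6]=[CH2:9]`. C5 also carries a hydrogen, and its other two bonds go to C3 and C6; it is a stereocentre, drawn with a defined configuration. Two arms run out from C5. One is an allyl group: the methylene carbon C3, the alkene carbon C4 with its one hydrogen, and the methylene end C2. The other is a vinyl group: C6 with its one hydrogen, and the methylene end C9. The hydroxyl oxygen stands one carbon away from C5, outside the reacting atoms, and every other position on C2, C3, C4, C6 and C9 holds hydrogen. The two double bonds, C2-C4 and C6-C9, are linked through C3 and C5, and the reacting atoms make up the chain C2, C4, C3, C5, C6, C9. The whole step as drawn is `OC[C@H:5]([CH2:3][CH:4]=[CH2:2])[CH:6]=[CH2:9]>>OC/[CH:5]=[CH:6]/[CH2:9][CH2:2][CH:4]=[CH2:3]`. The step drawn here, read from left to right, is a Cope rearrangement.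

Comparing the two sides atom by atom gives the changes. The two methylene ends become joined: C2-C9 forms. The central bond of the chain, C3-C5, breaks. One bond therefore forms and one breaks, and the four bonds between them change as well. C4-C3 rises to a double bond, and C5-C6 rises to a double bond. C2-C4 drops to a single bond, and C6-C9 drops to a single bond. The product, `OC/[CH:5]=[CH:6]/[CH2:9][CH2:2][CH:4]=[CH2:3]`, is an unbranched chain of seven carbons, an isomer of the branched reactant, with the hydroxyl group at one end and the methylene end C3 at the other. The hydroxymethyl group remains on C5, which is now an alkene carbon bearing one hydrogen, and the double bond to C6 is drawn trans. The stereocentre of the reactant is gone. The hydroxyl oxygen now stands one carbon away from that double bond. C9 and C2 have become adjacent methylene groups in the middle of the chain, and C3, a linking methylene in the reactant, is now an alkene end joined to C4. At the saddle point the reacting atoms form a ring of six atoms, in the shape of a boat.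

Energies are electronic, at B3LYP-D3(BJ)/def2-SVP in the gas phase, counted from the minimum at the reactant end of the path; how far a bond has come means the share made of its change in Wiberg bond order between the path's two ends. The step has a barrier of 39.0 kcal/mol and a reaction energy of -1.6 kcal/mol. The saddle point in numbers: C2-C9 2.27 Å (bond order 0.36) and C3-C5 2.26 Å (bond order 0.38). 49%: so far, on the mean, the two forming and breaking bonds have come at the saddle point; over 509 steps of the class, computed alike, the median is 49%, and the middle eight tenths run from 47% to 53%: this step lies inside that span. Up to a reaction energy of -2.0 kcal/mol, their median, these steps make up the half with the lower reaction energies, with saddle points at a median of 48%; the other half at 50%: in this class the bonds have come less far at the saddle points of the steps with the lower reaction energies; this step is of the half with the higher reaction energies. Beside two other classes computed alike, from the most downhill on, each with its median reaction energy and the median of how far the bonds have come at its saddle points: a retro-Diels-Alder loss of dinitrogen from a 3,6-dihydropyridazine to a diene, 274 steps: -31.5 kcal/mol, 38%; a Claisen-type [3,3]-sigmatropic rearrangement of an allyl vinyl or allyl aryl ether, sulfide or amine, 2,117 steps: -16.3 kcal/mol, 44%; this step's class, 509 steps: -2.0 kcal/mol, 49%. Within 4 points of the median of this step's class: there lie eight of ten or more of its steps, and so much a next step of the class has to allow for; less far the lower that next step's reaction energy. For steps of this kind the more reliable ωB97M-V/def2-TZVP puts the barrier about 7 kcal/mol higher than B3LYP-D3(BJ)/def2-SVP does, which would make it about 46 kcal/mol for this step.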